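A: Take `c1(cc(O)c2C(C[C@@H](c3cc(c(OC)cc3)O)Oc2c1)=O)OCc1cn(nn1)C[CH:6]=[CH2:8].[N+:5]([O-:1])#[C:3]c1ccc(F)cc1>>O=C1c2c(cc(OCc3cn(C[C@H:6]4[O:1][N:5]=[C:3]([CH2:8]4)c4ccc(F)cc4)nn3)cc2O)O[C@@H](C1)c1cc(c(OC)cc1)O`. The forecaster reasoned that both new bonds should form in a single step.

B: What did it have to go on?

A: The forecaster saw the drawings, the bonds that change, the method and the questions, and no number.

B: And the step itself?

A: This is a cycloaddition of a nitrile oxide to a terminal alkene. C8-C3 and C6-O1 are the new bonds. C8 is the terminal carbon of the alkene and C6 its other carbon, while C3 is the carbon of the nitrile oxide and O1 its oxygen.

B: What would decide the height of the barrier?

A: The forecaster judged the alkene to be essentially unactivated. It reasoned that the methylene carrying the triazole nitrogen should withdraw weakly by induction and offer no conjugation. It thought the fluorine should hardly alter the dipole, because its inductive pull and its donation should nearly cancel.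

B: So an ordinary case?

A: The forecaster expected a barrier close to that of a simple aryl nitrile oxide with a terminal alkene. It reasoned that bending the dipole and losing its conjugation with the aryl ring should cost moderate energy.

B: Anything special to this substrate?

A: The forecaster thought this large substrate could offer dispersion contact and some electrostatic attraction to the dipole. That should pull the barrier a little below the value for small partners.

B: And the geometry?

A: The forecaster pictured an early and mildly asynchronous transition state. It expected C8-C3 to run ahead at the terminal carbon. It reasoned that C6-O1 should be the longer distance because the oxygen end should be less committed and should approach more loosely.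

B: How high does the barrier come out?

A: Numbers mean gas-phase electronic energy, measured from the separated molecules. A neural network potential named OrbMol v2 supplied coordinates and energies. The potential mimics ωB97M-V/def2-TZVPD. A small network trained on like steps at the potential's target DFT level corrected geometries and energies alike. This step has a barrier of 6.4 kcal/mol. The blind guess of 11.0 kcal/mol for the barrier ended up 4.6 kcal/mol too high. One initial conformer lies behind the barrier.

B: And the two sides compared?

A: For the whole step there is an energy change of -56.5 kcal/mol between the isolated, relaxed molecules of both sides.

B: Where does the charge go at the transition state?

A: Charges and Wiberg bond orders stem from GFN2-xTB. The fluorophenyl nitrile oxide has taken up electron density at the saddle point, and the substrate has given up electron density at the transition state.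

B: How do the bonds of the two reactants look there?

A: The saddle point shows a bond order of 1.69 for C8-C6 in the transition structure, a bond order of 2.07 for C3-N5 and a bond order of 1.38 for N5-O1. The new bonds stand at a bond order of 0.27 for C8-C3 and a bond order of 0.19 for C6-O1.

B: What do those new bonds measure in the product?

A: The product has a C8-C3 distance of 1.50 Å at the path's end and C6-O1 measuring 1.44 Å in the path's last minimum.

B: And C8-C3 at the transition state?

A: The computed structure has C8-C3 at 2.15 Å at the transition state. The guess of 2.23 Å for C8-C3 ended up 0.08 Å too long.

B: Now the carbon-oxygen distance.

A: Here the computation finds C6-O1 of length 2.26 Å in the transition state. The forecast of 2.42 Å for C6-O1 was 0.16 Å too long.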